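`C[C:7](=[O:8])[C@@H:5](c1ccncc1)[SiH:9](C)C>>C/[C:7]([O:8][SiH:9](C)C)=[CH:5]\c1ccncc1`

`C[C:7](=[O:8])[C@H:5](c1ccccn1)[SiH:9](C)C>>C/[C:7]([O:8][SiH:9](C)C)=[CH:5]\c1ccccn1`

Taken from left to right as drawn, the one reaction is a 1,3-shift of a silyl group from carbon to oxygen and so is the other.

Same in both: one molecule on each side, and the atoms whose bonds change are C5, C7, O8 and Si9. Left-hand side of the 4-pyridyl member and of the 2-pyridyl member: a ketone, with O8 double-bonded to C7 and a methyl group on C7. C7 is bonded to C5, and C5 bears a hydrogen, the pyridyl ring and the dimethylsilyl group, attached through Si9. Right-hand side of both: an enol ether of that ketone, with the dimethylsilyl group on O8 and with C5 and C7 as the two alkene carbons.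

Si9-O8 is the new bond on the right, and Si9-C5 is lost. C5-C7 rises to a double bond, and C7-O8 drops to a single bond.

The one group changed is the pyridyl ring, and the change lies in its point of attachment. In the 4-pyridyl member, the ring is bonded to C5 through the carbon opposite the ring nitrogen, and that nitrogen is four bonds from C5. In the 2-pyridyl member, the ring is bonded to C5 through the carbon next to the ring nitrogen, and that nitrogen is two bonds from C5. On both sides of each reaction the ring sits directly on C5, one of the atoms whose bonds change.

The four numbers rest on the structures optimised at B3LYP-D3(BJ)/def2-SVP, on which the harmonic frequencies are computed at the same level; the four reaction energies are computed at B3LYP-D3(BJ)/def2-SVP for the gas phase; two reaction energies within 1.0 kcal/mol of each other are too close to call; otherwise the more negative one is named as the lower; for both members the reaction energy is taken between the reactant and the product, each at its lowest located minimum, right-hand side less left-hand side; the conditions behind a free energy are an ideal gas at 1 atm for each molecule, and 298.15 K.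

In electronic energy the 4-pyridyl member shows a reaction energy of -8.4 kcal/mol, the 2-pyridyl member one of -9.7 kcal/mol: a difference of 1.3 kcal/mol, and the 2-pyridyl member lies lower.

In free energy the reaction energy of the 4-pyridyl member is -8.9 kcal/mol and that of the 2-pyridyl member -10.2 kcal/mol; the difference comes to 1.3 kcal/mol, and the lower value belongs to the 2-pyridyl member.

The 2-pyridyl member's reaction energy less the 4-pyridyl member's equals the energy of an exchange on paper, in which the 2-pyridyl member's reaction runs forwards and the 4-pyridyl member's backwards.

The 4-pyridyl member's reaction energy shifts by -0.5 kcal/mol between electronic energy and free energy; the 2-pyridyl member's shifts by -0.5 kcal/mol: the difference stays at -1.3 kcal/mol, the same to the tenth.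

For 196 pairs from 185 reactions of the class, this change of the kind of energy shifts a reaction energy by 0.5 kcal/mol and the difference within a pair by 0.6 kcal/mol, median sizes; in eight pairs out of ten the difference changes by at most 1.2 kcal/mol; for the 145 pairs that can be ranked in electronic energy, the ranking in free energy is the same in 136, reversed in none and too close to call in 9; this pair is part of that count.

For a pair of the class that was not counted, the difference in free energy can be put equal to the one in electronic energy, a rule that is off by 1.2 kcal/mol or less eight times out of ten; in 136 of the 145 ranked pairs the lower member stays the same; in this class one reaction energy alone shifts no more than a difference changes: 0.5 kcal/mol against 0.6 kcal/mol in the median; agreement between the two settings is counted; the accuracy of the harmonic treatment is a separate matter.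

In this pair the difference is the same to the tenth at both settings, within the rule's 1.2 kcal/mol; in electronic energy as in free energy, the lower reaction energy belongs to the 2-pyridyl member.

How often such an estimate holds was counted on some computed cases of the class; for further cases it may hold less often.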